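Look at `C[C:7](C[C:5](=O)[OH:8])=[C:9](O)O` beside `C[C:7]1([C:9](O)(O)[OH:8])C[C:5]1=O`, and start where the forecaster started. The forecaster pictured a single four-centred event among C5, O8, C9 and C7. It reasoned that the hydroxyl oxygen would shift from one carbon to the other while a small ring closed.

What can you read off the drawings yourself? C5 is the acid carbon and carries the hydroxyl oxygen O8. C7 bears the methyl group and is joined by a double bond to C9, which carries two hydroxyl groups. In the product C5-C7 forms, and with the methylene carbon between them that makes a ring of three carbons. C9-O8 forms, so C9 ends with three hydroxyl groups. C5-O8 breaks, and C5 keeps its carbonyl oxygen. C9-C7 drops to a single bond. The reacting atoms make a ring of four at the transition state.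

How high did the forecaster set the hurdle? The forecaster argued that a four-centred shift of this kind would be poorly aligned in its orbitals. It reasoned that the carbon-oxygen bond of the acid group would be costly to break. The forecaster judged that the product would lie above the reactant, and it thought that the hydroxyl groups on C9 and the methyl group on C7 would offer only small help. From this a very large barrier was expected.

And the look of the saddle point? The forecaster reasoned that a product lying above the reactant should displace the transition state toward the product. It expected the old bond from O8 to be stretched a good way and the new bond from O8 to be largely made. The two distances were expected to be roughly equal.

Now turn to what the calculation gives, geometry before energy. The saddle point shows lengths of 1.61 Å for C5-C7 and 1.92 Å for C9-O8 and 1.69 Å for C5-O8 at the transition state. For a sense of scale, the calculation gives C5-O8 measuring 1.37 Å at the reactant end of the path, and C9-O8 measuring 1.41 Å at the product end of the path. Of the two distances to oxygen, C5-O8 at the transition state, 1.69 Å, is shorter than C9-O8, 1.92 Å.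

How far has each bond come? One convention is needed here: bond orders are Wiberg bond orders in the IAO basis and charges are IAO charges, at B3LYP-D3(BJ)/def2-SVP. By that count C5-C7 stands at 74% of its change in bond order at the transition state, while C9-O8 stands at 40% of its change in bond order. For the breaking bond, C5-O8 stands at 47% of its change in bond order. Over the whole set, the three forming and breaking bonds have made 54% of their change in bond order on average. On the sequence, along the path C9-O8 lags behind C5-C7, and along the path C5-C7 changes before C5-O8. As for the shape of the profile, the path has a single stage.

Where does the charge go? The calculation gives C9 with a charge of 0.38 e at the reactant end of the path and C9 with a charge of 0.56 e at the transition state. On the migrating oxygen it gives O8 with a charge of -0.48 e at the reactant end of the path and O8 with a charge of -0.57 e at the transition state.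

Only now the energies, and a second convention: energies are given in electronic energy at ωB97M-V/def2-TZVP//B3LYP-D3(BJ)/def2-SVP in the gas phase, unless something else is named, and a barrier is counted from the minimum at the reactant end of the path. The calculation gives a reaction energy of 34.6 kcal/mol in electronic energy between the minima at the two ends of the path at ωB97M-V/def2-TZVP//B3LYP-D3(BJ)/def2-SVP in the gas phase. Does the height depend on the functional? On this one geometry the barrier in electronic energy above the minimum at the reactant end of the path in the gas phase comes to 74.6 kcal/mol at B3LYP-D3(BJ)/def2-SVP, 75.9 kcal/mol at M06-2X/def2-TZVP and 73.4 kcal/mol at ωB97M-V/def2-TZVP.

That leaves the four items one by one. On the forming bond to oxygen: the blind forecast of 1.95 Å for C9-O8 at the transition state came out 0.03 Å too long, which counts as a hit. On the breaking bond to oxygen: the forecast of 2.05 Å for C5-O8 came out 0.36 Å too long. On the position of the saddle point: the blind forecast that the transition state would be late does not hold: the transition state is central. On the height: the blind forecast of 60.0 kcal/mol for the barrier in electronic energy above the minimum at the reactant end of the path at ωB97M-V/def2-TZVP//B3LYP-D3(BJ)/def2-SVP in the gas phase came out 13.4 kcal/mol too low.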